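The bonds to be made and broken carry their atom labels in `[CH2:5]=[CH2:3].O=[CH2:8]>>O=[CH:8][CH2:3][CH3:5]`. Sorted by what happens to the bonds, this step stands with steps that start from two molecules, from a public data set, recomputed alike, in which likewise a carbon-carbon bond forms, a carbon-hydrogen bond forms, a carbon-hydrogen bond breaks and a carbon-carbon double bond becomes a single bond. The sorting looks at the changing bonds and at which of them share an atom, at nothing beyond in the molecules; the members hold up to 10 non-hydrogen atoms.

Two bonds have to form, C5-H8 and C3-C8; one has to break, C8-H8; and C3-C5 drops to a single bond. One molecule is ethene, `[CH2:5]=[CH2:3]`: C3 and C5 share the double bond, and each bears two hydrogens and nothing else. The other is formaldehyde, `O=[CH2:8]`: C8 bears a double bond to oxygen, the hydrogen H8 and one further hydrogen. No carbon group sits on any reacting atom in either molecule. The labels tell the two ethene carbons apart: C3 is the one that meets C8, C5 the one that meets H8. H8 has to cross from C8 to C5, and C8 has to take up C3 at the site that H8 gives up. At the saddle point the reacting atoms form a ring of four atoms: C3, C5, H8 and C8. The product is propanal, `O=[CH:8][CH2:3][CH3:5]`, an open chain of three carbons with C3-C8 and C5-H8 as its new bonds. C8 now bears oxygen, one hydrogen and C3; C3 bears C8, C5 and two hydrogens; C5 bears C3 and three hydrogens, the former H8 among them.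

Geometries from B3LYP-D3(BJ)/def2-SVP; on them electronic energies in the gas phase, barriers from the separated molecules. From B3LYP-D3(BJ)/def2-SVP to ωB97M-V/def2-TZVP this step's barrier goes from 44.7 kcal/mol to 47.4 kcal/mol: by +2.7 kcal/mol. Its class, 86 steps computed alike, has a median of +3.6 kcal/mol for that change, with eight of ten from +1.1 kcal/mol to +5.8 kcal/mol: this step lies inside that span. The barrier at ωB97M-V/def2-TZVP of a next step computed alike is estimated by its barrier at B3LYP-D3(BJ)/def2-SVP with the class's median added, give or take 2.5 kcal/mol: of the steps counted, eight of ten or more bear that out. This step's own barriers, 44.7 kcal/mol at B3LYP-D3(BJ)/def2-SVP and 47.4 kcal/mol at ωB97M-V/def2-TZVP, differ by 2.7 kcal/mol; adding the median gives 48.3 kcal/mol and leaves 0.9 kcal/mol: within the allowance. This step is one of the 86 steps counted.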